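Take the drawing first, and ask what sits on the reacting atoms: `Fc1cccc([C:4](c2cccc(F)c2)=[O+:7][O-:6])c1.[OH2:9]>>Fc1cccc([C:4](c2cccc(F)c2)([O:7][OH:6])[OH:9])c1`. On the left, C4 carries two identical aromatic rings, each a six-membered carbon ring with one fluorine meta to the ring carbon bonded to C4. Beside C4 stands a chain of two oxygens, with a formal plus charge on O7 and a formal minus charge on the terminal O6.

The step drawn here, read from left to right, is an addition of the O-H bond of a single water or alcohol molecule across a carbonyl oxide, computed in the gas phase.

Which molecules do you have? The left side has two: the carbonyl oxide `[O-][O+]=C(c1cccc(F)c1)c1cccc(F)c1` and water, `[OH2:9]`, which holds O9 and H9. The right side has one, `OOC(O)(c1cccc(F)c1)c1cccc(F)c1`, and no atom in it bears a formal charge.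

What is new on the product side? C4-O9 forms, and this gives C4 a hydroxyl group. O6-H9 forms as well, and the oxygen chain on C4 now ends in a hydroperoxy group. What is gone? O9-H9 breaks, and the former H9 is bonded to O6 on the right. That makes two bonds that form and one that breaks. And the bond between C4 and O7? C4-O7, drawn double on the left, drops to a single bond. How many neighbours does C4 have? You count three on the left and four on the right.

In this class two molecules become one; for both reaction energies the reactant side's energy is taken off the product side's: a difference between the separate, relaxed molecules of the two sides; everything here is at B3LYP-D3(BJ)/def2-SVP in the gas phase, the geometries and harmonic frequencies too; free energies are for ideal gases at 298.15 K, each species at 1 atm. The correction of this step is +12.9 kcal/mol: its reaction energy is -41.6 kcal/mol in electronic energy and -28.7 kcal/mol in free energy. By itself the entropy term is +10.4 kcal/mol: of two molecules' translation and rotation only one molecule's is left in the product; the rest of the correction, +2.5 kcal/mol, is zero-point energy and thermal enthalpy. For the 22,021 computed steps of whatever class in which two molecules become one, the largest with 28 non-hydrogen atoms, +18.1 kcal/mol is the median correction, and from +16.1 kcal/mol to +19.7 kcal/mol lie four in five; for a step whose class is not counted, that gives: electronic reaction energy plus 18.1 kcal/mol, margin 2.0 kcal/mol. That count is mostly of cycloadditions, though, and a whole class of any kind can lie outside its margin, often at about 15 kcal/mol. In this class by itself 95 steps are counted: a median correction of +15.4 kcal/mol, with four in five from +13.6 kcal/mol to +16.6 kcal/mol; this step lies under that range. The class's rule gives a further step's reaction energy in free energy as its electronic reaction energy plus 15.4 kcal/mol, give or take 1.8 kcal/mol, that range's farthest reach from its median; the two margins come from how far the corrections scatter; the error of the level itself is in neither. For this step the count of molecules alone leads to -23.5 kcal/mol, the calculation to -28.7 kcal/mol: a gap of 5.2 kcal/mol, outside the count's margin of 2.0 kcal/mol. With the class known, -41.6 kcal/mol plus 15.4 kcal/mol comes to -26.2 kcal/mol, which leaves 2.5 kcal/mol to the computed -28.7 kcal/mol, outside the class's margin of 1.8 kcal/mol; the nearer estimate is the class's.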